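Let us start with what you can read off the drawing. The reactant is `C[c:4]1nc[o:5][cH:2]1`, a five-membered ring that holds one oxygen and one nitrogen. C2 is a ring carbon bonded to the ring oxygen O5, and it carries the hydrogen H2. Its ring neighbour C4 carries a methyl group and is bonded to the ring nitrogen. The product is `C[C@@H:4]1N=C[O+:5]=[C-:2]1`. What has to happen? C2-H2 breaks and C4-H2 forms. The hydrogen moves from one ring carbon to the adjacent one, and the three atoms C2, C4 and H2 make up the ring of the transition state. In the product C4 has four single bonds and is a stereocentre, while C2 is drawn with a negative charge next to a positively charged O5.

What would you expect from these structures alone? A forecaster who saw only the drawings reasoned that the product should lie high in energy, because the ring's cyclic conjugation would be gone and C2 would be left with two neighbours and a lone pair. It reasoned that donation from O5 could not make up for that loss. The forecaster expected the methyl group on C4 to matter little for the migration. From the costly product the forecaster inferred a high barrier and a transition state that should look like the product. It pictured H2 bridging C2 and C4 in a tight three-centre arrangement, so the shift should pass in a single stage with no intermediate. The forecaster also thought that the breaking of C2-H2 would run ahead of the forming of C4-H2.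

Now follow the path. Two conventions are needed: by bond order is meant the Wiberg bond order in the IAO basis, and what follows is electronic energy at B3LYP-D3(BJ)/def2-SVP in the gas phase wherever nothing else is named, with each barrier counted from the minimum at the reactant end of the path.

Where does H2 stand on the reactant side of the summit? The calculation gives this answer: at 24% of the stretch of the path in which the bonds change the electronic energy at B3LYP-D3(BJ)/def2-SVP in the gas phase is 62.9 kcal/mol above the minimum at the reactant end of the path, with C4-H2 at 1.49 Å (bond order 0.22), C2-H2 at 1.22 Å (0.69). Keep your eye on both distances to H2 as you go on.

How high is the summit? The calculation gives a barrier of 70.2 kcal/mol in electronic energy above the minimum at the reactant end of the path at B3LYP-D3(BJ)/def2-SVP in the gas phase. On the same geometry it gives a barrier of 65.3 kcal/mol in electronic energy above the minimum at the reactant end of the path at ωB97M-V/def2-TZVP//B3LYP-D3(BJ)/def2-SVP in the gas phase. On the height, the blind forecast of 72.0 kcal/mol for the barrier in electronic energy above the minimum at the reactant end of the path at B3LYP-D3(BJ)/def2-SVP in the gas phase came out 1.8 kcal/mol too high, which counts as a hit.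

Where does the summit lie on the path? By the calculation, the transition state comes at 44% of the stretch of the path in which the bonds change. On its character, the blind forecast that the transition state would be late holds: judged by how far the bond changes have come, the transition state is late.

Next look beyond the summit, at the hydrogen and at C2. There the calculation finds that at 78% of the stretch of the path in which the bonds change the electronic energy at B3LYP-D3(BJ)/def2-SVP in the gas phase is 65.9 kcal/mol above the minimum at the reactant end of the path, with C4-H2 at 1.13 Å (bond order 0.80), C2-H2 at 1.83 Å (0.10).

Do the two bonds to H2 change one after the other? By the calculation, C2-H2 is half changed at 36% of the stretch of the path in which the bonds change, and C4-H2 is half changed at 38% of that stretch. On the sequence, the blind forecast that C2-H2 would change before C4-H2 along the path stays open: the calculation does not settle it.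

And how many stages does the path have? On that point, the forecast that the path would run in one stage holds: along the path the bonds change in one stage.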